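In `Cc1ccc([N+:3](=[CH2:2])[CH-:5]/[CH:10]=[CH:6]\[CH3:4])cc1>>Cc1ccc([N:3]([CH3:2])/[CH:5]=[CH:10]\[CH:6]=[CH2:4])cc1`, the reacting atoms on the left are C2, a methylene carbon joined by a double bond to N3, and C4, a methyl carbon that holds H4 and stands on the alkene carbon C6. A para-tolyl group also sits on N3.

The step drawn here, read from left to right, is a [1,6] shift of hydrogen from a methyl group, cis to the dipole on the far carbon of the vinyl group, to the methylene end of a vinyl azomethine ylide, giving an N-methyl-1-aminodiene.

The reactant, `[CH2:2]=[N+:3]([CH-:5]/[CH:10]=[CH:6]\[CH3:4])c1ccc(C)cc1`, is overall neutral and carries two formal charges of opposite sign, the positive one on N3 and the negative one on C5. Across C6-C10, C5 and C4 are drawn cis. The product, `[CH2:4]=[CH:6]/[CH:10]=[CH:5]\[N:3]([CH3:2])c1ccc(C)cc1`, carries no formal charge, and N3 is now a tertiary amine nitrogen. One bond is new on the product side, H4-C2, and one is gone, H4-C4. On the product side C2 is a methyl carbon, and C4 is a terminal methylene carbon with two hydrogens. N3-C2 drops to a single bond. C4-C6 rises to a double bond, and so does C10-C5, which is drawn with N3 and C6 cis to each other. C6-C10 drops to a single bond, and it now links the two double bonds of the diene.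

A single level serves throughout, B3LYP-D3(BJ)/def2-SVP in the gas phase, for geometries and harmonic frequencies too; the class is one in which one molecule becomes another; a reaction energy here is the product side's energy less the reactant side's, taken between the reactant and the product, each at its lowest located minimum. In electronic energy the reaction energy is -24.5 kcal/mol, with zero-point energy -23.2 kcal/mol: this step's correction comes to +1.3 kcal/mol. Zero-point energy is what vibrations hold even at absolute zero, and the correction is its change from the reactant side to the product side; no molecule is gained or lost here, so the correction reflects stiffer or softer vibrations, not more or fewer of them. Taking every class together, over 17,607 computed steps in which one molecule becomes another, none larger than 26 non-hydrogen atoms, 0.0 kcal/mol is the median correction, and from -0.9 kcal/mol to +1.9 kcal/mol lie four in five; for a step whose class is not counted, that gives the rule by the count of molecules: the electronic reaction energy as it stands, margin 1.9 kcal/mol. In this class by itself 127 steps are counted: a median correction of +1.0 kcal/mol, with four in five from +0.6 kcal/mol to +1.6 kcal/mol; this step lies inside that range. To estimate the reaction energy with zero-point energy of a further step of this class, add 1.0 kcal/mol to its electronic reaction energy and allow a margin of 0.6 kcal/mol, and at least four in five of the counted corrections lie that near the median; the margins told here describe the correction's spread, not the reaction energy's accuracy; 0.6 kcal/mol on a median correction of 1.0 kcal/mol: more than half: what the class adds for a further step is the direction of the correction more than a number. Here the rule by the count of molecules leaves -24.5 kcal/mol as it stands, and the calculation gives -23.2 kcal/mol: a gap of 1.3 kcal/mol, inside that rule's margin of 1.9 kcal/mol. With the class known, -24.5 kcal/mol plus 1.0 kcal/mol comes to -23.5 kcal/mol, which leaves 0.3 kcal/mol to the computed -23.2 kcal/mol, inside the class's margin of 0.6 kcal/mol; the nearer estimate is the class's.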